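Which bonds have to be made and broken in `O=[N+]([O-])c1ccc[c:9]([S@+:5]([CH2-:1])[CH2:7][CH3:8])c1>>O=[N+]([O-])c1ccc[c:9]([S:5][CH3:1])c1.[CH2:7]=[CH2:8]`? H8-C1 forms, while H8-C8 and C7-S5 break.

As drawn, from left to right, this step is an alpha',beta elimination of a free sulfonium ylide over five centres, the ylide carbon taking the beta hydrogen, giving an alkene and a sulfide.

What stands at the reacting atoms in the reactant? S5 carries three carbon groups: the methylene carbon C1, the ethyl carbon C7 and the ring carbon C9. These three groups differ, and the drawing fixes the configuration at S5. S5 bears the formal positive charge and C1 the formal negative charge. C7 is the methylene carbon of the ethyl group, and C8 is its methyl end, with H8 among its three hydrogens. The benzene ring carries a nitro group meta to C9.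

What is new on the product side? C1 now bears the former H8 and has become the methyl group of a neutral sulfide, in which S5 holds only C1 and C9. C8-C7 rises to a double bond, and these two carbons leave as ethene.

Gas phase, electronic energies, barriers from the reactant at its lowest located minimum; the geometries come from B3LYP-D3(BJ)/def2-SVP.

From B3LYP-D3(BJ)/def2-SVP to ωB97M-V/def2-TZVP this step's barrier goes from 12.6 kcal/mol to 20.9 kcal/mol: by +8.3 kcal/mol. The moves of 62 steps computed alike in its class have the median +9.0 kcal/mol; eight of ten of those steps lie between +7.3 kcal/mol and +10.2 kcal/mol: this step lies inside that span. On a next step computed alike the B3LYP-D3(BJ)/def2-SVP barrier and the class's median together estimate the barrier that ωB97M-V/def2-TZVP would give, allowance 1.7 kcal/mol: among the steps counted the allowance covered eight of ten or more. This step's own barriers, 12.6 kcal/mol at B3LYP-D3(BJ)/def2-SVP and 20.9 kcal/mol at ωB97M-V/def2-TZVP, differ by 8.3 kcal/mol; the class's median added gives a sum of 21.6 kcal/mol, 0.7 kcal/mol away: within the allowance. The 62 steps counted do not include this step.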